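How does this alkene add across a ring with three nitrogens, and how high is the barrier?

That is a good question to take slowly, so let us start with what the drawing tells us. The reaction is `[cH:6]1[cH:9][n:3][n:4][cH:1][n:8]1.[CH2:7]=[CH2:2]>>[CH:6]1=[N:8][C@@H:1]2[N:4]=[N:3][C@H:9]1[CH2:7][CH2:2]2`. Walk around the ring of `[cH:6]1[cH:9][n:3][n:4][cH:1][n:8]1` and you meet C6, C9, N3, N4, C1 and N8, in that order. C9 carries a hydrogen and has N3 and C6 as its neighbours, so one nitrogen sits next to it. C1 also carries a hydrogen, and it stands between N4 and N8, so it has a nitrogen on each side. C9 and C1 lie opposite each other across the ring. C6 carries a hydrogen too, and it gains no new partner. The other molecule, `[CH2:7]=[CH2:2]`, has no substituents at all: C7 and C2 are two methylene ends joined by a double bond.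

As drawn, from left to right, this step is a Diels-Alder reaction of an azine with an alkene.

Now compare the two sides of the drawing. C9-C7 forms and C1-C2 forms, so C7 and C2 end up as a bridge between C9 and C1, and each of those two ring carbons then holds four neighbours. C7-C2 drops to a single bond. N3-N4 rises to a double bond, and so does C6-N8. C9-N3, N4-C1, C6-C9 and C1-N8 drop to single bonds.

Let me fix the ground for the numbers. The level is B3LYP-D3(BJ)/def2-SVP in the gas phase and the energies are given in electronic energy, unless something else is named; a barrier is counted from the complex of the two partners. The bond orders are of Wiberg's kind, in the IAO basis and the charges are IAO charges.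

Look at the atom pairs C9 with C7 and C1 with C2. 1% into the stretch of the path in which the bonds change, the electronic energy at B3LYP-D3(BJ)/def2-SVP in the gas phase stands at 6.4 kcal/mol above the complex of the two partners; C9-C7 is 2.67 Å long (bond order 0.05), C1-C2 is 2.62 Å long (0.06).

Where does the transition state lie? The transition state comes at 52% of the stretch of the path in which the bonds change. Stay with the same two atom pairs at that spot. 52% into the stretch of the path in which the bonds change, the electronic energy at B3LYP-D3(BJ)/def2-SVP in the gas phase stands at 18.8 kcal/mol above the complex of the two partners; C9-C7 is 2.16 Å long (bond order 0.39), C1-C2 is 2.13 Å long (0.39).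

How far have the two forming bonds come at the transition state? The two forming bonds have made 41% of their change in bond order at the transition state, on average: by that measure (under 40% early, over 60% late) it is central; where it lies on the way, in per cent of the stretch, is another measure.

Now for the second part of your question, the height. The calculation gives an 18.8 kcal/mol barrier in electronic energy above the complex of the two partners at B3LYP-D3(BJ)/def2-SVP in the gas phase, next to a 21.0 kcal/mol barrier in electronic energy above the complex of the two partners at ωB97M-V/def2-TZVP//B3LYP-D3(BJ)/def2-SVP in the gas phase.

At 52% of the stretch of the path in which the bonds change the path is not yet at its end: the energy there lies 32.9 kcal/mol above the minimum at the product end of the path. The step as a whole has a reaction energy of -14.1 kcal/mol in electronic energy between the minima at the two ends of the path at B3LYP-D3(BJ)/def2-SVP in the gas phase.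

Do C9-C7 and C1-C2 change together or one after the other? Along the path C1-C2 and C9-C7 change together. C9-C7 is half changed at 59% of the stretch of the path in which the bonds change, and C1-C2 is half changed at 58% of that stretch.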